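`[H]/N=[C:7](\[N:8]=[C:4]=O)[CH2:6]O`

On C7 of the reactant sit an imine nitrogen carrying one hydrogen, the nitrogen N8 and the carbon C6. C6 bears a hydroxyl group and two hydrogens, which makes it a hydroxymethyl group. Next to C7, N8 belongs to an isocyanate group, and its carbon C4 has two double bonds, one to N8 and one to its oxygen. The reaction as drawn is `[H]/N=[C:7](\[N:8]=[C:4]=O)[CH2:6]O>>N=[C:7]=[N:8][C:4](=O)[CH2:6]O`. A carbon-carbon bond forms, a carbon-carbon bond breaks, a carbon-nitrogen single bond becomes a double bond and a carbon-nitrogen double bond becomes a single bond: this step and the other members of its class, steps that start from one molecule, taken from two public data sets and computed anew, share this pattern of bonds. The sorting looks at the changing bonds and at which of them share an atom, at nothing beyond in the molecule; the members hold up to 10 non-hydrogen atoms. The hydroxymethyl carbon C6 passes from C7 to C4 within the one molecule: C6-C4 forms and C6-C7 breaks. N8 stands between the two carbons, bonded to each of them on both sides of the arrow. C7-N8 rises to a double bond, and N8-C4 drops to a single bond. At the saddle point the reacting atoms C6, C7, N8 and C4 form a ring of four atoms. New in the product is a carbodiimide unit, with C7 doubly bonded to both of its nitrogens, and C4 is now a carbonyl carbon bearing C6 and N8. One level throughout, B3LYP-D3(BJ)/def2-SVP, gas phase, geometries and harmonic frequencies included; in this class one molecule passes through the saddle point; each barrier is taken from the minimum at the reactant end of the path. Zero-point energy is what a molecule's vibrations keep at absolute zero; a barrier takes in its change from starting point to saddle point. With zero-point energy the barrier of this step reads 79.4 kcal/mol, in electronic energy 82.5 kcal/mol: they differ by the correction, -3.1 kcal/mol. Four in five of 139 counted steps of the class show a correction from -3.7 kcal/mol to -1.7 kcal/mol, median -2.6 kcal/mol; this step's correction lies inside that range. For a further step of the class: its electronic barrier less 2.6 kcal/mol, margin 1.1 kcal/mol: enough in at least four of five counted steps. Applied here the rule yields 79.9 kcal/mol, the calculation 79.4 kcal/mol; that leaves 0.5 kcal/mol, which is inside the margin.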